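`CC(=O)N(C)[C:7]1=[C:5](C(F)(F)F)[N:6](C)[C:8](=[O:3])[C:1]1=O>>CC(=O)N(C)[C:7](/[C:5](C(F)(F)F)=[N:6]/C)=[C:1]=O.[C-:8]#[O+:3]`

`CCOC(=O)[C:7]1=[C:5](C(F)(F)F)[N:6](C)[C:8](=[O:3])[C:1]1=O>>CCOC(=O)[C:7](/[C:5](C(F)(F)F)=[N:6]/C)=[C:1]=O.[C-:8]#[O+:3]`

Read from left to right, both reactions drawn here are of one class: each is a loss of carbon monoxide from a pyrrole-2,3-dione to an imidoylketene.

A single group separates the two structures: the acetyl(methyl)amino member carries an acetyl(methyl)amino group on C7, and the ethoxycarbonyl member carries an ethoxycarbonyl group there. In the first, C7 is bonded to a nitrogen that also bears a methyl group and an acetyl group; in the second, C7 is bonded to the carbonyl carbon of an ethyl ester. The rest of the two reactants is identical. Each is a five-membered ring of C1, C7, C5, N6 and C8, with a double bond between C7 and C5. C5 bears a trifluoromethyl group, N6 a methyl group, and C1 and C8 each a carbonyl oxygen, the one on C8 being O3.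

In both reactions two bonds break and none forms: N6-C8 and C8-C1, the two ring bonds to C8. The ring opens, and C8 leaves with O3 as carbon monoxide. In the drawn products, C7-C5 drops to a single bond, N6-C5 rises to a double bond, C1-C7 rises to a double bond, and C8-O3 rises to a triple bond. The changed group sits next to the atoms that lose a bond: its carrier C7 is an end of neither breaking bond, and C7 is bonded to C1, one end of C8-C1. Besides carbon monoxide, each member gives an open-chain imidoylketene in which C7 carries the changed group, the ketene carbon C1 and C5.

Both kinds of energy are computed on one set of geometries, optimised at B3LYP-D3(BJ)/def2-SVP, with the harmonic frequencies from there; no lower barrier is named where the two lie within 1.0 kcal/mol; the two barriers have the same kind of zero: the reactant at its lowest located minimum; the numbers compared are barriers at B3LYP-D3(BJ)/def2-SVP in the gas phase; for the free energies every molecule counts as an ideal gas at 1 atm and 298.15 K.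

The acetyl(methyl)amino member's barrier stands at 49.8 kcal/mol and the ethoxycarbonyl member's at 43.3 kcal/mol in electronic energy; the ethoxycarbonyl member's is the lower by 6.5 kcal/mol.

The barriers in free energy are 44.5 kcal/mol for the acetyl(methyl)amino member and 39.3 kcal/mol for the ethoxycarbonyl member; the gap is 5.2 kcal/mol, and the lower barrier is the ethoxycarbonyl member's.

With the change of the kind of energy the acetyl(methyl)amino member's barrier moves by -5.3 kcal/mol and the ethoxycarbonyl member's by -4.0 kcal/mol; taken as the ethoxycarbonyl member's barrier less the acetyl(methyl)amino member's, the gap is -6.5 kcal/mol in electronic energy and -5.2 kcal/mol in free energy, a move of 1.3 kcal/mol.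

With 202 pairs of 139 reactions of this class counted, barriers move by 4.6 kcal/mol in the median, gaps by 0.3 kcal/mol, each taken without its sign; in eight of ten pairs the gap moves by 0.8 kcal/mol at most; where the gap is called in electronic energy, in 139 pairs, the order holds in free energy in 133, turns in none and is too close to call in 6; this pair is one of those counted.

As for a further pair of this class, what the gap is in electronic energy serves as the estimate in free energy, and eight of ten stay within 0.8 kcal/mol of that; a single barrier is another matter: its median move, 4.6 kcal/mol, is at least twice the gap's, 0.3 kcal/mol; how true the harmonic treatment is lies outside these numbers.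

Worked on this pair: a move of 1.3 kcal/mol, beyond the allowance of 0.8 kcal/mol; the order of the two holds, with the ethoxycarbonyl member the lower in electronic energy as in free energy.

How often such an estimate holds was counted on some computed cases of the class; for further cases it may hold less often.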